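`N[c:7]1n[n:2][c:6](N)[o:3]1`

Four atoms carry the whole change: N2, C6, O3 and C7, and at the saddle point they form a ring of four atoms. What has to happen among them? The starting material `N[c:7]1n[n:2][c:6](N)[o:3]1` is a five-membered ring of one oxygen, two nitrogens and two carbons, each carbon bearing an amino group. In the product `N[C:7]1=N[N:2]1[C:6](N)=[O:3]` a three-membered ring of C7 and two nitrogens remains, and N2 carries an amide group outside it. Reading one structure against the other, N2-C7 forms and C7-O3 breaks. C6-O3, drawn within the five-membered ring at the start, rises to a double bond as the carbonyl group of the product, and N2-C6 drops to a single bond. In the whole it reads `N[c:7]1n[n:2][c:6](N)[o:3]1>>N[C:7]1=N[N:2]1[C:6](N)=[O:3]`.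

A drawing gives no height. Before any height can be quoted, one must know where the geometries come from and what kind of number is meant. The saddle point and the minima on both sides were optimised at B3LYP-D3(BJ)/def2-SVP, and every other level is a single point on those structures. As for the convention, unless something else is named, an energy here is an electronic energy at B3LYP-D3(BJ)/def2-SVP in the gas phase, and a barrier is counted from the minimum at the reactant end of the path.

Now the open questions. How far does the barrier move when the dispersion term is taken away? What does a change to each of the two other levels do to it? And how high is the climb at each level?

The dispersion term comes first, and the calculation gives a plain answer: at B3LYP-D3(BJ)/def2-SVP, in electronic energy, the D3(BJ) dispersion term moves the barrier, counted from the minimum at the reactant end of the path, by 0.5 kcal/mol, which counts as about the same.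

Next the change of level away from the geometry's own. According to the calculation, set against B3LYP-D3(BJ)/def2-SVP, M06-2X/def2-TZVP//B3LYP-D3(BJ)/def2-SVP raises the barrier, counted from the minimum at the reactant end of the path, by 1.5 kcal/mol, both in electronic energy in the gas phase. For the remaining level the calculation finds that, set against B3LYP-D3(BJ)/def2-SVP, ωB97M-V/def2-TZVP//B3LYP-D3(BJ)/def2-SVP moves the barrier, counted from the minimum at the reactant end of the path, by 0.1 kcal/mol, which counts as about the same, both in electronic energy in the gas phase.

What are the reaction energies across the same levels? At the geometry's own level the calculation gives a 30.5 kcal/mol reaction energy in electronic energy between the minima at the two ends of the path at B3LYP-D3(BJ)/def2-SVP in the gas phase. With the dispersion term left out it gives a 31.0 kcal/mol reaction energy in electronic energy between the minima at the two ends of the path at B3LYP/def2-SVP//B3LYP-D3(BJ)/def2-SVP in the gas phase. The two single-point levels give a 33.0 kcal/mol reaction energy in electronic energy between the minima at the two ends of the path at M06-2X/def2-TZVP//B3LYP-D3(BJ)/def2-SVP in the gas phase and a 32.2 kcal/mol reaction energy in electronic energy between the minima at the two ends of the path at ωB97M-V/def2-TZVP//B3LYP-D3(BJ)/def2-SVP in the gas phase.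

That leaves the heights themselves. By the calculation, the barrier in electronic energy above the minimum at the reactant end of the path in the gas phase, always with the saddle point and the minima on both sides as optimised at B3LYP-D3(BJ)/def2-SVP, comes to 59.8 kcal/mol at B3LYP-D3(BJ)/def2-SVP, 60.3 kcal/mol at B3LYP/def2-SVP, 61.3 kcal/mol at M06-2X/def2-TZVP and 59.9 kcal/mol at ωB97M-V/def2-TZVP.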